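Student: When somebody quotes the barrier of this allyl shift, which number do they mean?

Tutor: Begin with the structures as drawn. In `C[N:5]([CH2:2][CH:3]=[CH2:4])[C:1](C(N)=O)=[CH2:8]` the nitrogen N5 carries a methyl group, the allyl chain that runs from C2 through C3 to C4, and the alkene carbon C1. C1 in turn bears a primary amide group and is doubly bonded to the methylene end C8. In the product `C/[N:5]=[C:1](\C(N)=O)[CH2:8][CH2:4][CH:3]=[CH2:2]` the chain has moved. C8-C4 forms and N5-C2 breaks. C1-N5 rises to a double bond while C8-C1 drops to a single bond, and in the allyl part C2-C3 rises to a double bond while C3-C4 drops to a single bond. The reacting atoms form a ring of six atoms at the transition state, with a chair shape.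

From the structures alone, the forecaster reasoned that the nitrogen lone pair is conjugated with the alkene and, mistakenly, onward with the amide carbonyl, which is in fact only cross-conjugated, since N5 and the amide both sit on C1. It reasoned that part of this stabilisation would have to be given up on the way to the saddle point, so the barrier should be raised. For the reaction energy, the forecaster argued that the change from enamine to imine should release energy, and it expected the lost conjugation to temper that release.

Now to the numbers, and a convention comes with them: the level is ωB97M-V/def2-TZVP//B3LYP-D3(BJ)/def2-SVP in the gas phase and the energies are given in electronic energy, unless something else is named; a barrier is counted from the reactant at its lowest located minimum. For the shift of the allyl group the calculation gives a 38.4 kcal/mol barrier in electronic energy above the reactant at its lowest located minimum at ωB97M-V/def2-TZVP//B3LYP-D3(BJ)/def2-SVP in the gas phase. On the height of that climb: the blind forecast of 30.0 kcal/mol for the barrier in electronic energy above the reactant at its lowest located minimum at ωB97M-V/def2-TZVP//B3LYP-D3(BJ)/def2-SVP in the gas phase was 8.4 kcal/mol too low. The two sides of the reaction are separated by a reaction energy in electronic energy between the separate, relaxed molecules of the two sides at ωB97M-V/def2-TZVP//B3LYP-D3(BJ)/def2-SVP in the gas phase that comes to -6.2 kcal/mol. The blind forecast of -14.0 kcal/mol for the reaction energy in electronic energy between the separate, relaxed molecules of the two sides at ωB97M-V/def2-TZVP//B3LYP-D3(BJ)/def2-SVP in the gas phase was 7.8 kcal/mol too low.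

The same saddle point has another starting point for the count. Following the path back from it, one finds a 32.9 kcal/mol barrier in electronic energy above the minimum at the reactant end of the path at ωB97M-V/def2-TZVP//B3LYP-D3(BJ)/def2-SVP in the gas phase.

Next, keep the geometries and change the level: the barrier in electronic energy above the reactant at its lowest located minimum in the gas phase, always with the saddle point and the minima on both sides as optimised at B3LYP-D3(BJ)/def2-SVP, comes to 35.1 kcal/mol at B3LYP-D3(BJ)/def2-SVP, 37.0 kcal/mol at PBE0-D3(BJ)/def2-SVP, 41.1 kcal/mol at ωB97X-D/def2-SVP, 39.3 kcal/mol at ωB97X-D/def2-TZVP and 38.4 kcal/mol at ωB97M-V/def2-TZVP. Taken one at a time, set against B3LYP-D3(BJ)/def2-SVP, PBE0-D3(BJ)/def2-SVP//B3LYP-D3(BJ)/def2-SVP raises the barrier, counted from the reactant at its lowest located minimum, by 2.0 kcal/mol, both in electronic energy in the gas phase. In the same way, set against B3LYP-D3(BJ)/def2-SVP, ωB97X-D/def2-SVP//B3LYP-D3(BJ)/def2-SVP raises the barrier, counted from the reactant at its lowest located minimum, by 6.0 kcal/mol, both in electronic energy in the gas phase. With the other basis set, set against B3LYP-D3(BJ)/def2-SVP, ωB97X-D/def2-TZVP//B3LYP-D3(BJ)/def2-SVP raises the barrier, counted from the reactant at its lowest located minimum, by 4.2 kcal/mol, both in electronic energy in the gas phase.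

The surroundings come at the end. For acetonitrile, going from the gas phase to the SMD (solvation model based on density) continuum model of acetonitrile at B3LYP-D3(BJ)/def2-SVP, in electronic energy, moves the barrier, counted from the reactant at its lowest located minimum, by 0.8 kcal/mol, which counts as about the same. For toluene, going from the gas phase to the SMD (solvation model based on density) continuum model of toluene at B3LYP-D3(BJ)/def2-SVP, in electronic energy, moves the barrier, counted from the reactant at its lowest located minimum, by 0.2 kcal/mol, which counts as about the same.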